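`CC/[CH:3]=[CH:6]/[CH:9]=[CH2:2].O=C[CH:5]=[CH2:7]`

Student: When I quote a barrier for this cycloaddition, how far does the number depend on the level named beside it?

Tutor: Start with the ring of atoms in which the bonds change. At the saddle point the reacting atoms C2, C9, C6, C3, C7 and C5 form a ring of six atoms, in an endo arrangement with the diene s-cis. The diene is `CC/[CH:3]=[CH:6]/[CH:9]=[CH2:2]`, with an ethyl group on C3 and a free methylene end at C2. Its partner is `O=C[CH:5]=[CH2:7]`, where C5 bears the aldehyde group and C7 is the methylene end. The product is `CC[C@H:3]1[CH:6]=[CH:9][CH2:2][C@@H:5](C=O)[CH2:7]1`.

Read the changes off the drawings. C2-C5 forms and C3-C7 forms, which closes the new carbocycle. C2-C9 drops to a single bond, C6-C3 drops to a single bond, and C5-C7 drops to a single bond. C9-C6 rises to a double bond. So the aldehyde group ends up on the ring carbon next to C2, and the ethyl group stays on C3.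

The saddle point and the minima on both sides were optimised at B3LYP-D3(BJ)/def2-SVP; each other level is a single point on those structures. That leaves open questions. How high is the barrier at the level of the geometries? What does each of the other two levels give for the same structures? By how much does each differ from the first?

Before any energy, the convention: barriers are counted from the separated molecules; unless something else is named they are given in electronic energy, in the gas phase, at B3LYP-D3(BJ)/def2-SVP.

Now the barriers: keeping the structures of the saddle point and of the minima on both sides as B3LYP-D3(BJ)/def2-SVP gave them, the barrier in electronic energy above the separated molecules in the gas phase is 10.1 kcal/mol at B3LYP-D3(BJ)/def2-SVP, 13.9 kcal/mol at B3LYP-D3(BJ)/def2-TZVP and 13.9 kcal/mol at M06-2X/6-311+G(d,p).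

The reaction energies deserve a paragraph of their own. For the level of the geometries the calculation finds a reaction energy of -42.1 kcal/mol in electronic energy between the separate, relaxed molecules of the two sides at B3LYP-D3(BJ)/def2-SVP in the gas phase. Next comes a reaction energy of -34.3 kcal/mol in electronic energy between the separate, relaxed molecules of the two sides at B3LYP-D3(BJ)/def2-TZVP//B3LYP-D3(BJ)/def2-SVP in the gas phase. The third value is a reaction energy of -43.7 kcal/mol in electronic energy between the separate, relaxed molecules of the two sides at M06-2X/6-311+G(d,p)//B3LYP-D3(BJ)/def2-SVP in the gas phase.

Only now the shifts of the barrier, in the same order of levels. Set against B3LYP-D3(BJ)/def2-SVP, B3LYP-D3(BJ)/def2-TZVP//B3LYP-D3(BJ)/def2-SVP raises the barrier, counted from the separated molecules, by 3.8 kcal/mol, both in electronic energy in the gas phase. Set against B3LYP-D3(BJ)/def2-SVP, M06-2X/6-311+G(d,p)//B3LYP-D3(BJ)/def2-SVP raises the barrier, counted from the separated molecules, by 3.9 kcal/mol, both in electronic energy in the gas phase.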